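In `[CH:8]#[N+:1][NH-:3].CC(C)(C)OC(=O)[CH:2]=[CH2:9]>>CC(C)(C)OC(=O)[C@H:2]1[CH:8]=[N:1][NH:3][CH2:9]1` the one substituent of any size on a reacting atom is the tert-butyl ester group on C2, joined through its carbonyl carbon; C2, C8 and N3 each carry one hydrogen, C9 carries two, and N1 carries none.

The step drawn here, read from left to right, is a 1,3-dipolar cycloaddition of a nitrile imine to an alkene.

On the left stand two molecules. One is a nitrile imine with hydrogen at both ends: C8 is drawn with a triple bond to N1, N1 bears a formal positive charge, and N3 bears a formal negative charge. The other is tert-butyl acrylate, in which C2 and C9 share a double bond and C9 is a methylene end. On the right stands one neutral molecule, built on a five-membered ring of C2, C8, N1, N3 and C9. C8-C2 is a new bond, and N3-C9 is a new bond. C8-N1 is drawn as a double bond in the ring, and C2-C9 drops to a single bond. Both formal charges are gone. C2 bears four different groups in the ring: hydrogen, the ester group, C8 and C9. The product is drawn as one mirror form at that stereocentre.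

The comparison is of electronic energies in the gas phase; by reaction energy is meant the difference between the separate, relaxed molecules of the two sides; the two levels differ in how the energy is computed, not in the structures: the geometries are those of B3LYP-D3(BJ)/def2-SVP.

From B3LYP-D3(BJ)/def2-SVP to B3LYP-D3(BJ)/def2-TZVP this step's reaction energy goes from -61.8 kcal/mol to -55.7 kcal/mol; the shift is +6.1 kcal/mol.

Among the 323 steps counted for this class, the shift has its median at +6.8 kcal/mol; +5.8 kcal/mol to +9.1 kcal/mol holds eight of ten; this step is among those counted and lies inside that span.

Given a further step of the class, add 6.8 kcal/mol to its reaction energy at B3LYP-D3(BJ)/def2-SVP to estimate the one at B3LYP-D3(BJ)/def2-TZVP, allowing 2.3 kcal/mol, that span's farthest reach from its median; what the margin covers is the shift's spread among the counted steps, not the error of either level.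

This step by the rule: -61.8 kcal/mol plus 6.8 kcal/mol comes to -55.0 kcal/mol; the calculation at B3LYP-D3(BJ)/def2-TZVP has -55.7 kcal/mol, a gap of 0.7 kcal/mol, inside the margin. With the geometries unchanged, a better level, ωB97M-V/def2-TZVP, gives this step a reaction energy of -66.7 kcal/mol.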